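Begin at the reactant end of the path, before any bond has started to change. You have one molecule there, and the whole step, with its reacting atoms labelled, is `CC(C)C[C:6]1=[CH:7][C:10](=[O:1])[C:4](=[O:2])[O:3]1>>CC(C)C[C:6]([CH:7]=[C:10]=[O:1])=[O:3].[C-:4]#[O+:2]`. The step drawn here, read from left to right, is a loss of carbon monoxide from a furan-2,3-dione to an alpha-oxoketene.

What do you see in the reactant, `CC(C)C[C:6]1=[CH:7][C:10](=[O:1])[C:4](=[O:2])[O:3]1`? You see a ring of five atoms: O3, C4, C10, C7 and C6, closed by the bond from C6 back to O3. Take it atom by atom. O3 is the one oxygen in the ring, and it joins C4 to C6. C4 carries O2 as a carbonyl oxygen, so C4 and O3 belong to a ring ester. C10 carries O1 as a ketone oxygen and is bonded directly to C4, so two carbonyl groups stand side by side. C7 bears one hydrogen and is double-bonded to C6. C6 bears the one substituent on the ring, an isobutyl group, attached through its methylene carbon.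

And at the product end? There you have two molecules. The molecule `[C-:4]#[O+:2]` is carbon monoxide, made of C4 and O2, drawn with a triple bond between them. The molecule `CC(C)C[C:6](=[O:3])[CH:7]=[C:10]=[O:1]` is an open chain. Its isobutyl group still stands on C6, which is now a ketone carbon with O3 as its oxygen. C7 still carries its hydrogen, and C10, still bonded to O1, is the ketene end of the chain.

Which bonds have to go? Two bonds break, O3-C4 and C4-C10, and these are the two ring bonds that hold C4 in place. No bond forms between atoms that were apart in the reactant. What happens to the atoms left behind? Read it along the chain. O3-C6 rises to a double bond. C7-C6 drops to a single bond. C10-C7 rises to a double bond. The ring is gone, and the carbon and oxygen of the old ester carbonyl stand apart as a small molecule of their own.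

So how high is the saddle point on this path, and how far have the two breaking bonds come when the path reaches it?

At B3LYP-D3(BJ)/def2-SVP in the gas phase: electronic energies, counted from the minimum at the reactant end of the path; a bond's progress is the share made of its change in Wiberg bond order between the path's two ends. 27.4 kcal/mol up to the saddle point, +18.0 kcal/mol from end to end of the path. At the saddle point O3-C4 measures 2.06 Å (bond order 0.26) and C4-C10 measures 2.08 Å (bond order 0.36). 67%: so far, on the mean, the two breaking bonds have come at the saddle point; over 328 steps of the class, computed alike, the median is 68%, and the middle eight tenths run from 66% to 74%: this step lies at the lower edge of that span, within a point of its end. Cut in two at their median reaction energy, +19.0 kcal/mol, these steps part so: the less uphill half has its saddle points at a median of 67%, the other half at 72%: in this class the bonds have come less far at the saddle points of the less uphill steps; this step is of the less uphill half. Over 167 classes computed alike the classes' saddle points lie at a median of 26% in the most downhill third of the classes, by their median reaction energies (-107.9 kcal/mol to -35.0 kcal/mol), of 39% in the middle third and of 51% in the third at the uphill end (-7.8 kcal/mol to +38.4 kcal/mol); this step's class, at +19.0 kcal/mol, stands in the last third; for related steps textbooks know this direction, the more downhill the earlier the saddle point, as the Hammond postulate. Over the steps of this step's class the bond in O3-C4's place is the further along at the saddle point in 77 of every 100, the one in C4-C10's place in 0; in 23 the two are level or no call can be made; in this step O3-C4 is the further along. Eight of ten or more of the steps of this step's class keep within 6 points of its median; allow for as much on a next step of the class; less far the less uphill that next step is.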